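In the drawn reaction `C[C:3](F)=[C:8]=O.CC(C)[CH:7]=[O:6]>>CC(C)[C@@H:7]1[C@:3](C)(F)[C:8](=O)[O:6]1`, C3-C7 forms, C8-O6 forms, and C3-C8 and C7-O6 each drop to a single bond; what is gone is the second bond within each of those two pairs of atoms. As drawn, from left to right, this step is a [2+2] cycloaddition of a ketene with a carbonyl compound to a beta-lactone.

The left side holds two molecules. One is the ketene `C[C:3](F)=[C:8]=O`, in which C8 stands between C3 and an unlabelled oxygen atom and carries a double bond to each of them. The other is the aldehyde `CC(C)[CH:7]=[O:6]`, whose carbonyl carbon is C7 and whose carbonyl oxygen is O6. The right side holds one molecule, `CC(C)[C@@H:7]1[C@:3](C)(F)[C:8](=O)[O:6]1`, with a four-membered ring that runs through C3, C7, O6 and C8 in that order; the unlabelled oxygen atom stands outside the ring as the carbonyl oxygen on C8. The new bond C3-C7 links a carbon that bears a methyl group and a fluorine atom to a carbon that bears an isopropyl group and a hydrogen atom. Both of these ring carbons are stereocentres in the product, and the product is drawn as one stereoisomer, with the configuration specified at each of them.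

Throughout this class two molecules become one; geometries, harmonic frequencies and energies are all computed at B3LYP-D3(BJ)/def2-SVP in the gas phase; the two reaction energies told here are taken between the separate, relaxed molecules of the two sides, as the product side's energy less the reactant side's. For this step the calculation gives a reaction energy of -46.7 kcal/mol in electronic energy and of -42.1 kcal/mol with zero-point energy: its correction is +4.6 kcal/mol. The correction is a change in zero-point energy, the energy that every vibration keeps even at absolute zero: two molecules end as one, so free motion has turned into further vibrations, and the product side holds more zero-point energy. Taking every class together, over 22,029 computed steps in which two molecules become one, none larger than 28 non-hydrogen atoms, the median correction is +4.5 kcal/mol, four in five from +3.4 kcal/mol to +5.6 kcal/mol; without a class to go by, the estimate is the electronic reaction energy plus 4.5 kcal/mol, give or take 1.1 kcal/mol. That count is mostly of cycloadditions, though, and a whole class of any kind can lie outside its margin. +4.8 kcal/mol is the median correction of 383 counted steps of this one class; four in five of them lie from +4.2 kcal/mol to +5.2 kcal/mol; this step lies inside that range. On a further step of the class the estimate of the reaction energy with zero-point energy is its electronic reaction energy plus 4.8 kcal/mol, give or take 0.6 kcal/mol, that range's farthest reach from its median; the margins told here describe the correction's spread, not the reaction energy's accuracy. For this step the count of molecules alone leads to -42.2 kcal/mol, the calculation to -42.1 kcal/mol: a gap of 0.1 kcal/mol, inside the count's margin of 1.1 kcal/mol. Worked with the class's median, -46.7 kcal/mol plus 4.8 kcal/mol comes to -41.9 kcal/mol, 0.2 kcal/mol from the computed -42.1 kcal/mol, inside the class's margin of 0.6 kcal/mol; on this step the rule by the count of molecules is the closer of the two.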